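Notes on a fork with one start and one finish: `C1COC([C:7]([O:3][CH2:1][CH:6]=[CH2:8])=[CH2:2])O1` goes to `C=CCCC(=O)C1OCCO1` on both paths, and what differs is the shape of the transition state, chair on one path and boat on the other. The labelled change is the same for both: `C1COC([C:7]([O:3][CH2:1][CH:6]=[CH2:8])=[CH2:2])O1>>C1COC([C:7](=[O:3])[CH2:2][CH2:8][CH:6]=[CH2:1])O1`.

Reading the reactant carefully, for later me. C7 carries three things: O3, the terminal methylene C2 through a double bond, and a carbon of a five-membered ring holding two oxygens. O3 is joined to C1, C1 to C6, and C6 holds the terminal methylene C8 through a double bond. So C2 and C8 are the two ends of one chain of six atoms, and joining them closes a ring: C2, C7, O3, C1, C6, C8, and back to C2.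

Now the bond list. C2-C8 forms. O3-C1 breaks. C7-O3 rises to a double bond, and C1-C6 rises to a double bond. C2-C7 drops to a single bond, and C6-C8 drops to a single bond. That is one bond made, one bond broken and four changes of order, and every link of the ring of six reacting atoms is on the list. The five-membered ring appears nowhere in it and comes through intact on the product side, still attached to C7, now a ketone carbon. C1 ends up as the terminal methylene of the new chain.

The fork therefore lies in the name of the path alone, with identical bonds on each side. What stays open: how long are the two changing bonds at each transition state, how far has each come, how high is each barrier, and where do the two transition states part?

Chair path to begin with. The chair transition state has lengths of 2.35 Å for C2-C8 and 1.92 Å for O3-C1 at the chair transition state. A note on the yardstick for progress: the bond orders are of Wiberg's kind, in the IAO basis, at B3LYP-D3(BJ)/def2-SVP. On that scale, C2-C8 has made 31% of its change in bond order at the chair transition state, and O3-C1 has made 52% of its change in bond order. Which of the two has come further? O3-C1 is further along than C2-C8 at the chair transition state.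

Now the boat path, with the same six atoms and the same list. The boat transition state has lengths of 2.40 Å for C2-C8 and 1.97 Å for O3-C1 at the boat transition state. Here C2-C8 has made 30% of its change in bond order, and O3-C1 has made 58% of its change in bond order. The same question again, for this shape: at the boat transition state, C2-C8 is less advanced than O3-C1.

Time for heights. Convention for everything below: unless something else is named, an energy here is an electronic energy at ωB97M-V/def2-TZVP on geometries from B3LYP-D3(BJ)/def2-SVP in the gas phase, and a barrier is counted from the reactant at its lowest located minimum. How high does each path stand?
Going from the chair path to the boat path raises the barrier in electronic energy above the reactant at its lowest located minimum at ωB97M-V/def2-TZVP//B3LYP-D3(BJ)/def2-SVP in the gas phase by 5.1 kcal/mol, from 30.4 kcal/mol to 35.5 kcal/mol. The verdict between the two: the chair path is favoured over the boat path, of the paths computed.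

What about the end points of the two paths, given one reactant and one product? In the calculation, the reaction energy in electronic energy between the separate, relaxed molecules of the two sides at ωB97M-V/def2-TZVP//B3LYP-D3(BJ)/def2-SVP in the gas phase on the chair path, -19.1 kcal/mol, and that on the boat path, -19.1 kcal/mol, are about the same.

Next the two transition states side by side, one question at a time. How do the distances of the forming bond compare? C2-C8 at the boat transition state, 2.40 Å, is longer than that bond at the chair transition state, 2.35 Å. And the breaking bond? O3-C1 at the boat transition state, 1.97 Å, is longer than that bond at the chair transition state, 1.92 Å. How far has each bond come on the two paths? For the forming bond, the share of its change in bond order that C2-C8 has made at the chair transition state, 31%, and that at the boat transition state, 30%, are about the same. For the breaking bond, the share of its change in bond order that O3-C1 has made at the chair transition state, 52%, is smaller than that at the boat transition state, 58%. Where does each saddle point sit along its own path? The transition state is central in both paths.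

One more pair of barriers to keep beside the gap above: the barrier in electronic energy above the reactant at its lowest located minimum at B3LYP-D3(BJ)/def2-SVP in the gas phase on the chair path, 24.3 kcal/mol, is lower than that on the boat path, 28.9 kcal/mol.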